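`C/[N:2]=[CH:7]/[N-:6][N+:1]#[C:5]C1CCCC1`

Look at what the drawing gives you. N2 carries a methyl group and is joined to C7 by a double bond. C7 carries one hydrogen, and its other neighbour is N6, which bears a formal negative charge. N6 is bonded to N1, which bears a formal positive charge, and N1 is triply bonded to C5. C5 carries the cyclopentyl ring. Here is the whole change as drawn: `C/[N:2]=[CH:7]/[N-:6][N+:1]#[C:5]C1CCCC1>>C[n:2]1[cH:7][n:6][n:1][c:5]1C1CCCC1`.

As drawn, from left to right, this step is a ring closure of an N-imidoyl nitrile imine to a 4H-1,2,4-triazole.

You can see that C5 and N2 stand at the two ends of a chain of atoms. C5-N2 forms between them, so a ring closes. The methyl group stays on N2 and the cyclopentyl ring stays on C5. The product has a five-membered ring of three nitrogens and two carbons, and it carries no formal charge. You want three things from the calculation: a place on the path, a height, and a measure of how far the new bond has come.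

Here the level is B3LYP-D3(BJ)/def2-SVP in the gas phase, energies are told in electronic energy and a barrier is measured from the minimum at the reactant end of the path, save where something else is named. Bond orders are Wiberg bond orders in the IAO basis and charges are IAO charges.

Start from the reactant end, with your eye on C5 and N2. Where does the transition state lie? The transition state lies at 15% of the stretch of the path in which the bonds change. Put your eye on C5-N2 at that place: the point at 15% of the stretch of the path in which the bonds change has an electronic energy at B3LYP-D3(BJ)/def2-SVP in the gas phase of 6.2 kcal/mol above the minimum at the reactant end of the path, with 2.45 Å for C5-N2 (bond order 0.19).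

How high is the barrier? The calculation finds a barrier that comes to 6.2 kcal/mol in electronic energy above the minimum at the reactant end of the path at B3LYP-D3(BJ)/def2-SVP in the gas phase. Beside it stands a barrier that comes to 4.1 kcal/mol in electronic energy above the minimum at the reactant end of the path at ωB97M-V/def2-TZVP//B3LYP-D3(BJ)/def2-SVP in the gas phase.

How far has C5-N2 come at the transition state? At the transition state the forming bond stands at 11% of its change in bond order; under 40% counts as early and over 60% as late, so it is early; the per cent of the stretch measures something else, the place on the way.

Now you stay on the path and keep to the same bond. At what place has C5-N2 reached the midpoint of its change? C5-N2 has made half of its change by 56% of the stretch of the path in which the bonds change. The path runs in one stage.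

Stay with C5-N2 and go on towards the ring: the point at 97% of the stretch of the path in which the bonds change has an electronic energy at B3LYP-D3(BJ)/def2-SVP in the gas phase of 35.2 kcal/mol below the minimum at the reactant end of the path, with 1.48 Å for C5-N2 (bond order 1.12).

The point at 97% of that stretch is not the path's end: its energy stands 13.2 kcal/mol above the minimum at the product end of the path. The calculation gives a -48.4 kcal/mol reaction energy in electronic energy between the minima at the two ends of the path at B3LYP-D3(BJ)/def2-SVP in the gas phase. On the same geometries the more reliable ωB97M-V/def2-TZVP gives this step a reaction energy of -56.1 kcal/mol.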